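`C/[CH:6]=[CH:8]/[CH2:4][O:7][C:2]#[N:5]`

A: Two bonds carry this rearrangement. N5-C6 forms and O7-C4 breaks. The starting material is `C/[CH:6]=[CH:8]/[CH2:4][O:7][C:2]#[N:5]`, the product `C[C@@H:6]([CH:8]=[CH2:4])[N:5]=[C:2]=[O:7]`.

B: Read me the connectivity, so that I can place the labels.

A: C4 is the methylene carbon bound to O7. O7 is bound to C2, and C2 is triply bonded to N5 at the end of the chain. On the other side C4 is bound to C8, and C8 is doubly bonded to C6, the carbon that bears the methyl group.

B: So N5 and C6 are the two ends of a chain of six atoms. Joining them closes a ring at the transition state.

A: Yes, the reacting atoms form a ring of six atoms there. The remaining four bonds of that ring shift as well. C4-C8 rises to a double bond, and C8-C6 drops to a single bond. N5-C2 drops to a double bond, and C2-O7 rises to a double bond.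

B: Then the product has a terminal alkene, and the nitrogen sits on the carbon with the methyl group. What is open, as I see it, are three things. Where on the path does the transition state lie? How high is it? And do the two main bonds change as one event or in sequence?

A: Two conventions before we walk the path. For the energies, energies are given in electronic energy at B3LYP-D3(BJ)/def2-SVP in the gas phase, unless something else is named, and a barrier is counted from the minimum at the reactant end of the path. For the bonding, by bond order is meant the Wiberg bond order in the IAO basis, by charge the IAO charge.

B: Start at the reactant end. How do the nitrogen and C6 stand there, and is the bond from oxygen to the methylene carbon still intact?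

A: The calculation gives a point for exactly that: 1% into the stretch of the path in which the bonds change, the electronic energy at B3LYP-D3(BJ)/def2-SVP in the gas phase stands at 6.0 kcal/mol above the minimum at the reactant end of the path; N5-C6 is 2.76 Å long (bond order 0.02), O7-C4 is 1.56 Å long (0.76).

B: Now the top. Where is it?

A: According to the calculation, the transition state lies at 33% of the stretch of the path in which the bonds change.

B: And the height?

A: The calculation gives a 13.3 kcal/mol barrier in electronic energy above the minimum at the reactant end of the path at B3LYP-D3(BJ)/def2-SVP in the gas phase. With the energy taken again on the same geometry, it gives a 17.5 kcal/mol barrier in electronic energy above the minimum at the reactant end of the path at ωB97M-V/def2-TZVP//B3LYP-D3(BJ)/def2-SVP in the gas phase.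

B: Next I want to look beyond the top, on the product side. What is left of the old bond to oxygen, and how much of the new bond to nitrogen is there?

A: The calculation has a point in that region: 77% into the stretch of the path in which the bonds change, the electronic energy at B3LYP-D3(BJ)/def2-SVP in the gas phase stands at -2.1 kcal/mol above the minimum at the reactant end of the path; N5-C6 is 1.83 Å long (bond order 0.64), O7-C4 is 2.53 Å long (0.05).

B: That leaves my last question. Is there a sequence between the two bonds?

A: The calculation settles it: along the path O7-C4 changes before N5-C6.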